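`c1ccc([C:1]([CH:3]=[C:8]=[O:4])=[O:5])cc1.FC(F)(F)[CH:2]=[O:10]`

What does a ketene bearing a benzoyl group give with trifluoroacetaldehyde, and how high is the barrier of that step?

Take the ketene partner. C3 bears one hydrogen and stands between two carbons. One is C8, the ketene carbon, double-bonded to both C3 and O4. The other is C1, a ketone carbon that carries the phenyl ring and is double-bonded to O5. In the aldehyde, C2 carries the trifluoromethyl group and one hydrogen and is double-bonded to O10. The reaction as drawn is `c1ccc([C:1]([CH:3]=[C:8]=[O:4])=[O:5])cc1.FC(F)(F)[CH:2]=[O:10]>>FC(F)(F)[C@H:2]1[O:5][C:1](c2ccccc2)=[CH:3][C:8](=[O:4])[O:10]1`.

Reading along the ketene partner gives a chain of four atoms, O5, C1, C3 and C8, with a double bond at each end and a single bond between C1 and C3. The aldehyde brings a unit of two atoms, C2 and O10, joined by one double bond. Linking the two ends of the chain to this unit closes a ring, so the product holds six ring atoms: C2, O5, C1, C3, C8 and O10. Two bonds form in this one step, O5-C2 and C8-O10: the ketone oxygen attaches to the aldehyde carbon, and the aldehyde oxygen attaches to the ketene carbon. O4 stays outside the ring as the carbonyl oxygen on C8, double-bonded to it in both drawings. The phenyl ring stays on C1. In the product, C2 is bonded to O5, O10, its hydrogen and the trifluoromethyl group, and the ring as drawn has its one carbon-carbon double bond between C1 and C3. What remains is the height of the barrier for this step.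

Each number in a solvent rests on single points at the gas-phase geometries, in electronic energy at B3LYP-D3(BJ)/def2-SVP, and is set against the gas phase; the barrier is counted from the complex of the two partners; up to 0.5 kcal/mol counts as about the same. In the calculation, this step has a barrier of 3.8 kcal/mol in the gas phase. Acetonitrile raises the barrier by 1.3 kcal/mol in the conductor-like model and raises it by 1.0 kcal/mol in SMD. Toluene raises the barrier by 0.7 kcal/mol in the conductor-like model and raises it by 0.4 kcal/mol in SMD: the second counts as about the same as in the gas phase. In the conductor-like model the barrier comes out 0.6 kcal/mol higher in acetonitrile than in toluene. Charges are IAO charges. The labelled atoms are the ketone carbon C1 with its oxygen O5, the ketene carbons C3 and C8 with O4 on C8, and the aldehyde carbon C2 with its oxygen O10: O5-C2 forms, C8-O10 forms, O5-C1 drops to a single bond, C3-C8 drops to a single bond, C2-O10 drops to a single bond, and C1-C3 rises to a double bond. At the transition state the labelled atoms bear about as much charge, signs aside, as at the reactant end of the path. In every 100 steps computed alike whose labelled atoms bear about as much charge, signs aside, at the transition state, acetonitrile in the conductor-like model lowers the barrier in 46, raises it in 18 and leaves it about the same in 36: this step belongs to the 18 with the higher barrier; in SMD acetonitrile raises this step's barrier.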